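Start with the bonds that form and break, in the step where an iridium hydride meets a trifluoromethyl ketone: `CC(C)CCSC[C:3](C(F)(F)F)=[O:1].[IrH+:6]<-1<-2<-3<-45(<-[c]6(C)[c-]1([c]4(C)[c]3([c]26C)C)C)<-[NH:5](CC[O:7]5)C>>CC(C)CCSC[C@@H:3](C(F)(F)F)[OH:1].[Ir+:6]<-1<-2<-3<-45([O:7]CC[N:5]5C)<-[c]5(C)[c]1(C)[c]4([c]3(C)[c-]25C)C`. By the drawing, C3-H6 and O1-H5 form, and Ir6-H6 and N5-H5 break. The drawing shows a transfer of two hydrogens, one from iridium and one from nitrogen, to a carbonyl group. What sits on the metal? The ligands on Ir6 at the start include pentamethylcyclopentadienyl and an amino alkoxide, and H6 completes the set. N5 carries H5 and a methyl group, and an ethylene bridge ties it to O7 in a chelate ring on the metal. In the ketone, C3 holds O1, the trifluoromethyl group and a sulfur-bearing chain. A neural network potential named OrbMol v2 produced the structures and energies. Is the complex charged? The charges drawn on the metal and on its ring cancel, and the complex is neutral. At the start and at the end the two molecules lie together as a single complex.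

The forecaster had the structures, the type of step, the method and a remark on the start, and no number. The forecaster took the metal to be saturated and judged that the ketone had no need to reach it, with the transfer taking place in the outer sphere, O1 accepting a hydrogen bond from N5-H5 and C3 within reach of the hydride. It reasoned that the electron-rich methylated ring and the donating alkoxide made H6 very hydridic, while the trifluoromethyl group made C3 unusually electrophilic, and it treated the sulfur-bearing chain as a weakly perturbing side chain. From this push and pull it expected a low barrier, with the hydride leading and the proton following late or nearly in concert. It then argued that a low barrier and an exothermic step implied an early saddle point, with C3-H6 still long and Ir6-H6 stretched only a little. For the energy change it weighed the gain of the electron-poor alcohol, whose carbonyl precursor the trifluoromethyl group destabilised, against the hydride lost by the metal, a loss that donation from nitrogen and oxygen partly relieved. It also counted on the product alcohol hydrogen-bonding to the basic amido or alkoxide site, and it committed to a net release of energy.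

Now, what did the calculation find? OrbMol v2 imitates ωB97M-V/def2-TZVPD, and a small network taught at this level on like steps corrected the electronic energies. Take the energies first. Barriers are counted from the starting form, as gas-phase electronic energy. The step has a barrier of 2.6 kcal/mol. The start is one located arrangement of the partners, in one conformer, which need not be the lowest. The forecast of 6.0 kcal/mol for the barrier came out 3.4 kcal/mol too high. How far down does the step go? The second minimum sits 13.1 kcal/mol below the first, and the calculation gives 15.7 kcal/mol for the reverse step. The guess of -8.0 kcal/mol for end minus start proved 5.1 kcal/mol too high. One barrier of the step, forward or back, lies near the method's error. Zero-point energy is left out of the electronic energies, and a hydrogen moves in this step.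

What does the top look like? At this saddle point the hydride is in motion, and the proton remains on nitrogen. Ir6-H6 is 1.60 Å at the outset and 1.71 Å at the top, and the guess of 1.71 Å for Ir6-H6 in the transition structure met the computed value. C3-H6 moves from 1.47 Å at the top to 1.10 Å at the finish, and for C3-H6 in the transition structure the guess was 1.72 Å, 0.25 Å too long. At the top the angle Ir6-H6-C3 comes to 152°. O1-C3 goes from 1.20 Å at the outset to 1.25 Å at the top and to 1.40 Å at the finish. Ir6-N5 goes from 2.17 Å at the outset to 2.14 Å at the top and to 1.97 Å at the finish. At the top Ir6-O7 stands at 2.06 Å; it is 2.08 Å at the outset and 1.97 Å at the finish. At the outset N5-H5 is 1.02 Å, at the top 1.04 Å. O1-H5 is 0.98 Å at the finish, and no length is given for O1-H5 in the transition structure, where the method is less certain.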